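`CC(=O)O[CH2:1][CH2:5][O:9][CH:7]=[O:6]`

H1-O6 has to be made, and H1-C1 and C5-O9 have to be broken, in `CC(=O)O[CH2:1][CH2:5][O:9][CH:7]=[O:6]>>CC(=O)O[CH:1]=[CH2:5].[O:9]=[CH:7][OH:6]`. As drawn, from left to right, this step is an ester pyrolysis (syn elimination of an acid from a carboxylic or carbonic ester). On the left stands one molecule, `CC(=O)O[CH2:1][CH2:5][O:9][CH:7]=[O:6]`: a two-carbon chain of C1 and C5, each carbon bearing two hydrogens and one ester oxygen. C1 carries the acetate group through its oxygen, and H1 is one of the two hydrogens on C1. C5 carries O9, and O9 is joined to the formyl carbon C7, which bears one hydrogen and has its double bond to O6. On the right stand two molecules. One is vinyl acetate, `[CH2:5]=[CH:1]OC(C)=O`, in which C1-C5 rises to a double bond and C5 is a methylene end. The other is formic acid, `[O:9]=[CH:7][OH:6]`. H1 passes from C1 to O6, C7-O6 drops to a single bond, and O9-C7 rises to a double bond. By reaction energy is meant the difference between the separate, relaxed molecules of the two sides; the geometries come from B3LYP-D3(BJ)/def2-SVP and stay the same at both levels; the energies are electronic, in the gas phase. This step's reaction energy reads 19.5 kcal/mol at B3LYP-D3(BJ)/def2-SVP and 16.9 kcal/mol at ωB97M-V/def2-TZVP; that is a shift of -2.6 kcal/mol. In this class, with 220 steps counted, the same change of level shifts the reaction energy by -2.0 kcal/mol in the median, by -3.3 kcal/mol to -0.9 kcal/mol in eight of ten; this step is among those counted and lies inside that span. For a further step in this class, the estimate of the reaction energy at ωB97M-V/def2-TZVP is the value at B3LYP-D3(BJ)/def2-SVP less 2.0 kcal/mol, with a margin of 1.3 kcal/mol (how far the span above reaches from its median); the margin tells how well the one level can stand in for the other in this class, not how accurate either is. This step by the rule: 19.5 kcal/mol less 2.0 kcal/mol comes to 17.5 kcal/mol; the calculation at ωB97M-V/def2-TZVP has 16.9 kcal/mol, 0.6 kcal/mol away, inside the margin.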